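`C[C:1](=[O:8])/[CH:3]=[CH:7]\[O:2][C:6](=O)C1OCCO1>>C/[C:1]([O:8][C:6](=O)C1OCCO1)=[CH:3]/[CH:7]=[O:2]`

`C[C:1](=[O:8])/[CH:3]=[CH:7]\[O:2][CH:6]=O>>C/[C:1]([O:8][CH:6]=O)=[CH:3]/[CH:7]=[O:2]`

Read from left to right, both reactions drawn here are of one class: each is a 1,5-shift of an acyl group between the two oxygens of an enol ester of a 1,3-dicarbonyl compound.

Same in both: the backbone and every bond change along it. Each reactant is a methyl ketone, with C1 carrying the methyl group and the carbonyl oxygen O8. C1 is joined to C3, C3 and C7 share a carbon-carbon double bond, and C7 holds the enol oxygen O2. O2 is esterified by the acyl carbon C6, which has its own carbonyl oxygen on both sides of the arrow.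

The step, for both reactions: O8-C6 forms and O2-C6 breaks. In the same step C1-C3 rises to a double bond, C7-O2 rises to a double bond, O8-C1 drops to a single bond and C3-C7 drops to a single bond.

The one change is the group on C6. In the 1,3-dioxolan-2-yl member, C6 is bonded to the ring carbon between the two ring oxygens. That ring has five members, three carbons and two oxygens. In the hydrogen member, C6 carries a hydrogen. So the varied group sits directly on a reacting atom, the one that gains the bond to O8 and loses the bond to O2.

Each product is again an enol ester: O8 is now the ester oxygen on C1, and C7 and O2 form an aldehyde end.

Which barrier is the lower is said only for gaps over 1.0 kcal/mol; a barrier means, for both members, the height above the reactant at its lowest located minimum; every barrier below is computed at B3LYP-D3(BJ)/def2-SVP in the gas phase; both kinds of energy are asked on one set of geometries, optimised at B3LYP-D3(BJ)/def2-SVP, with the harmonic frequencies from there; the zero-point-corrected energy is the electronic energy plus the zero-point energy of the harmonic vibrations.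

In electronic energy the barrier is 16.0 kcal/mol for the 1,3-dioxolan-2-yl member and 14.5 kcal/mol for the hydrogen member: the hydrogen member has the lower one, by 1.5 kcal/mol.

In the zero-point-corrected energy the calculation gives 15.1 kcal/mol for the 1,3-dioxolan-2-yl member and 14.0 kcal/mol for the hydrogen member: the two lie 1.1 kcal/mol apart, and the hydrogen member has the lower barrier.

The barriers move by -0.9 kcal/mol for the 1,3-dioxolan-2-yl member and by -0.5 kcal/mol for the hydrogen member between electronic energy and the zero-point-corrected energy; the gap between the two, counted as the hydrogen member's barrier less the 1,3-dioxolan-2-yl member's, changes from -1.5 kcal/mol to -1.1 kcal/mol, by 0.4 kcal/mol.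

Taking the counted pairs of the class together, 311 pairs of 235 reactions, the sizes of the moves have these medians: 0.6 kcal/mol for a barrier, 0.2 kcal/mol for a gap; for eight of ten gaps the move is 0.3 kcal/mol or less; among the 175 pairs with a called gap in electronic energy the order is the same in the zero-point-corrected energy for 168, the other way round for none and too close to call for 7; this pair is one of those counted.

When a further pair of the class is taken up, take the gap in electronic energy as the estimate of the gap in the zero-point-corrected energy, usually to within 0.3 kcal/mol; against a gap's 0.2 kcal/mol, a barrier's own median move is 0.6 kcal/mol: twice as much or more; what is counted is how the change of the kind of energy carries through a pair, not the error of the harmonic treatment.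

This pair's gap moves by 0.4 kcal/mol, beyond the 0.3 kcal/mol that eight of ten keep; the pair's order holds: the hydrogen member has the lower barrier in electronic energy and in the zero-point-corrected energy.

How often such an estimate holds was counted on some computed cases of the class; for further cases it may hold less often.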